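Look first at what is drawn, before you think about any energy. The reactant is `[H]/N=[CH:1]/[NH:3][C:6](=O)[C:7](=C)C`. You see a chain in which N3 sits between two carbons. On one side is C1, which bears a hydrogen and is doubly bonded to a terminal nitrogen. On the other side is the carbonyl carbon C6. C6 in turn is bonded to C7, and C7 carries a methyl group and a terminal methylene group. N3 has one hydrogen of its own.

What can this chain do? Two things are told here. In channel 1, `[H]/N=[CH:1]/[NH:3][C:6](=O)[C:7](=C)C>>[H]/N=[CH:1]/[C:7](=C)C.O=[C:6]=[NH:3]`, the bond C7-C1 forms, while C6-C7 breaks and N3-C1 breaks. The four atoms C1, N3, C6 and C7 make up the ring of the transition state, and the products are `[H]/N=C/C(=C)C` and `N=C=O`. In channel 2, `[H]/N=[CH:1]/[NH:3]C(=O)C(=C)C>>C=C(C)C(=O)[N:3]=[C:1]=N.[H][H]`, the hydrogen on C1 is H1 and the hydrogen on N3 is H3. H3-H1 forms, C1-H1 breaks and N3-H3 breaks. Again you have a ring of four atoms, this time C1, N3, H3 and H1, and the products are `C=C(C)C(=O)N=C=N` and `[H][H]`.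

What would somebody say who saw only these drawings? The forecaster reasoned that the migrating carbon of channel 1 could lean on a neighbouring alkene, but this misreads the drawing: C7 is itself part of the alkene, vinylic and not allylic. On that mistaken premise it thought that any charge gathering on that carbon would be spread over the double bond, though charge in a vinylic σ orbital is not conjugated with the π bond. The departing fragment was thought to be a very stable cumulene, and the forecaster judged the imine carbon to be a natural place for the new bond. For channel 2 the forecaster argued that a four-centre loss of dihydrogen should be costly, since the new bond would be short and the geometry poor. It reasoned that no group could lend conjugative help to the two leaving hydrogens. The forecaster expected that channel 1 would have the lower barrier.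

A word on conventions: energies are given in electronic energy at B3LYP-D3/TZVP in the gas phase, unless something else is named, and a barrier is counted from the reactant as the data set optimised it on its own. The energies are the RGD1 data set's own, at B3LYP-D3/TZVP; the set assigned each saddle point to its reaction with a trained classifier and reports no path followed from any of them at a DFT level; bond orders and charges are ours, at B3LYP-D3(BJ)/def2-SVP on the data set's geometries. On the ranking of the two, the blind forecast that channel 1 would have the lower barrier holds: the barrier in electronic energy at B3LYP-D3/TZVP in the gas phase (above the reactant as the data set optimised it on its own) on channel 1, 87.5 kcal/mol, is lower than that on channel 2, 98.1 kcal/mol. And as to the size of the difference: the blind forecast of 12.0 kcal/mol for the gap by which channel 1 would lie below the other, both barriers taken in electronic energy at B3LYP-D3/TZVP in the gas phase (above the reactant as the data set optimised it on its own), came out 1.4 kcal/mol too large, which counts as a hit.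

Now go to each saddle point. What does the ring of channel 1 look like? The optimised structure has C7-C1 at 1.86 Å and C6-C7 at 1.66 Å and N3-C1 at 2.06 Å at the transition state of channel 1. Before you ask how far these bonds have come, note that by bond order is meant the Wiberg bond order in the IAO basis, at B3LYP-D3(BJ)/def2-SVP on the data set's geometries. In that measure the three forming and breaking bonds have made 50% of their change in bond order on average at the transition state of channel 1. Within the ring, at the transition state of channel 1, C7-C1 is further along than C6-C7, and at the transition state of channel 1, N3-C1 is further along than C6-C7.

And channel 2? Its saddle point shows H3-H1 at 1.00 Å and C1-H1 at 1.51 Å and N3-H3 at 1.38 Å at the transition state of channel 2. Here the three forming and breaking bonds have made 52% of their change in bond order on average. For the two bonds to hydrogen that break, at the transition state of channel 2, N3-H3 and C1-H1 are about equally far along, and at the transition state of channel 2, H3-H1 is less advanced than C1-H1.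

Set the two side by side, one question at a time. Where does each saddle point lie between its two sides? In the calculation the transition state is central in both channels, and the mean share of their change in bond order that the three forming and breaking bonds have made at the transition state of channel 1, 50%, and that at the transition state of channel 2, 52%, are about the same. How evenly do the bonds share the change? On that count the synchronicity at the transition state of channel 1, 0.78, is smaller than that at the transition state of channel 2, 0.84. What about the product sides? There the reaction energy in electronic energy at B3LYP-D3/TZVP in the gas phase (between the molecules of the two sides, each as the data set optimised it on its own) on channel 1, 12.4 kcal/mol, is lower than that on channel 2, 31.1 kcal/mol.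

That leaves the barriers themselves: channel 1 has the lower barrier of the two channels told here, and the barrier in electronic energy at B3LYP-D3/TZVP in the gas phase (above the reactant as the data set optimised it on its own) of channel 2 lies 10.6 kcal/mol above that of channel 1.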